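In `O=[C:4]1[CH2:1][C@H:6](c2ncco2)[O:3]1>>O=[C:4]=[O:3].c1coc([CH:6]=[CH2:1])n1`, C6 carries one hydrogen and an oxazole ring, joined through the ring carbon that lies between the oxazole nitrogen and oxygen; C1 is a methylene group, and C4 is a carbonyl carbon. As drawn, from left to right, this step is a loss of carbon dioxide from a beta-lactone ([2+2] cycloreversion to an alkene). The reactant, `O=[C:4]1[CH2:1][C@H:6](c2ncco2)[O:3]1`, is a four-membered ring of C1, C4, O3 and C6, in which O3 is the ring oxygen, bonded to both C4 and C6. C6 is the one stereocentre of this lactone, and the product side has none. On the right stand two separate molecules. One is carbon dioxide, `O=[C:4]=[O:3]`, whose carbon is C4, with O3 as one of its two oxygens and the former carbonyl oxygen as the other. The second is the vinyl-substituted oxazole `[CH2:1]=[CH:6]c1ncco1`, whose vinyl group is made up of C6 and C1. Two bonds of the ring break: C1-C4 and C6-O3. C1-C6 rises to a double bond, which makes C1 the terminal methylene end of the alkene. O3-C4 rises to a double bond as well, and C4 ends up bonded to oxygen alone.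

Only the level of the energy changes: the geometries are those of B3LYP-D3(BJ)/def2-SVP; by reaction energy is meant the difference between the separate, relaxed molecules of the two sides; all energies are electronic energies in the gas phase. This step's reaction energy is -17.6 kcal/mol at B3LYP/def2-SVP and -14.4 kcal/mol at B3LYP-D3(BJ)/def2-SVP; the shift is +3.2 kcal/mol. Within the class, over 172 counted steps, the shift has a median of +4.2 kcal/mol, eight of ten from +3.4 kcal/mol to +4.8 kcal/mol; this step is among those counted and lies under that span. With a further step of this class in hand, the class's rule gives its reaction energy at B3LYP-D3(BJ)/def2-SVP as the one at B3LYP/def2-SVP plus 4.2 kcal/mol, usually to within 0.8 kcal/mol (how far the span above reaches from its median); the margin tells how well the one level can stand in for the other in this class, not how accurate either is. Worked on this step, -17.6 kcal/mol plus 4.2 kcal/mol makes -13.4 kcal/mol, against -14.4 kcal/mol at B3LYP-D3(BJ)/def2-SVP, a gap of 1.0 kcal/mol, outside the margin.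

How often such an estimate holds was counted on some computed cases of the class; for further cases it may hold less often.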